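Look at what sits around the reacting atoms in `COC(=O)O[C@@H]1C[C@H:1]2[CH:4]=[CH:9][C@@H:7]1[C:2](=O)[O:5]2>>O=[C:2]=[O:5].COC(=O)O[C@@H]1C[CH:1]=[CH:4][CH:9]=[CH:7]1`. C7 carries the lactone carbonyl carbon C2, and the ring carbon next to C7 carries the methyl carbonate group. C1 carries the lactone oxygen O5, and the ring carbon next to C1 on the other side from C4 is a plain methylene. C9 and C4 share the ring double bond that lies between C7 and C1. The lactone bridge spans the six-membered carbon ring.

The step drawn here, read from left to right, is a retro-Diels-Alder loss of carbon dioxide from the bicyclic adduct of a 2-pyrone and an alkene.

Reading the two sides against each other, C7-C2 breaks and C1-O5 breaks, and the bridge leaves as carbon dioxide. O5-C2 rises to a double bond. C7-C9 rises to a double bond, C4-C1 rises to a double bond, and C9-C4 drops to a single bond. The carbon ring stays whole, with its carbonate group and its methylene in place, and it ends with two double bonds joined by a single bond.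

Someone planning a route around this step wants a height for it, and wants to know how far that height differs from one level to another. How high is the barrier at each level? How far apart do the levels stand? And what is the reaction energy at each of them?

The structures of the saddle point and of the minima on both sides were optimised at B3LYP-D3(BJ)/def2-SVP in the gas phase, and every other level here is a single point on those structures. Read every energy as electronic energy at B3LYP-D3(BJ)/def2-SVP in the gas phase unless the sentence names something else, and every barrier as measured from the reactant at its lowest located minimum. The geometry's own level gives a 31.6 kcal/mol barrier at B3LYP-D3(BJ)/def2-SVP in the gas phase, in electronic energy, above the reactant at its lowest located minimum. The first single point on those structures gives a 39.2 kcal/mol barrier at M06-2X/def2-TZVP//B3LYP-D3(BJ)/def2-SVP in the gas phase, in electronic energy, above the reactant at its lowest located minimum. The second single point comes out with a 38.8 kcal/mol barrier at ωB97X-D/def2-SVP//B3LYP-D3(BJ)/def2-SVP in the gas phase, in electronic energy, above the reactant at its lowest located minimum.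

Now the other end of the step, with carbon dioxide gone and the ring product left. The geometry's own level gives a -3.6 kcal/mol reaction energy at B3LYP-D3(BJ)/def2-SVP in the gas phase, in electronic energy, between the separate, relaxed molecules of the two sides. The first single point comes out with a -3.6 kcal/mol reaction energy at M06-2X/def2-TZVP//B3LYP-D3(BJ)/def2-SVP in the gas phase, in electronic energy, between the separate, relaxed molecules of the two sides. The second single point gives a -0.2 kcal/mol reaction energy at ωB97X-D/def2-SVP//B3LYP-D3(BJ)/def2-SVP in the gas phase, in electronic energy, between the separate, relaxed molecules of the two sides.

Back to the barrier, and to the distance between the levels. With B3LYP-D3(BJ)/def2-SVP as the reference, M06-2X/def2-TZVP//B3LYP-D3(BJ)/def2-SVP gives a barrier, counted from the reactant at its lowest located minimum, that is 7.6 kcal/mol higher, in electronic energy in the gas phase. For the second single point, with B3LYP-D3(BJ)/def2-SVP as the reference, ωB97X-D/def2-SVP//B3LYP-D3(BJ)/def2-SVP gives a barrier, counted from the reactant at its lowest located minimum, that is 7.2 kcal/mol higher, in electronic energy in the gas phase.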